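Bonds to make and break, straight off the drawing: `O=C(c1ccc[c:7]([N:5]=[N+:9]=[N-:4])[n:3]1)C(F)(F)F>>O=C(c1ccc[c:7]2[n:5][n:9][n:4][n:3]12)C(F)(F)F`. The step drawn here, read from left to right, is an azide-tetrazole ring closure.

N3-N4 is the one new bond on the product side, joining the ring nitrogen N3 to the terminal azide nitrogen N4. No bond is gone as drawn: each atom keeps the neighbours it had, and the step only adds N3 and N4 to each other's lists.

The left side is a pyridine ring with two substituents. The azide chain stands on C7, running from N5 through N9 to N4. The trifluoroacetyl group stands on the ring carbon on the far side of N3, which puts N3 between the two substituted ring carbons. N3 has two ring neighbours and no substituent of its own, and C7 carries no hydrogen. N4 starts with N9 as its single neighbour.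

The right side is a fused bicycle. C7 is joined to N3 in the six-membered ring, and the azide chain links the same two atoms, so a five-membered ring of one carbon and four nitrogens closes: C7, N5, N9, N4, N3. The two rings share the edge between C7 and N3, which makes N3 a three-connected nitrogen at the fusion.

On the left, N9 carries a formal plus charge and N4 a formal minus charge; the right side is drawn with no formal charges. C7-N5, drawn single in the azide, gains double-bond character in the new ring. N5-N9 and N9-N4 are drawn double in the azide and stand as ring bonds on the product side.

Both levels are run on one set of geometries, from B3LYP-D3(BJ)/def2-SVP; all energies are electronic energies in the gas phase; each reaction energy is taken between the reactant and the product, each at its lowest located minimum. The reaction energy of this step is 8.5 kcal/mol at B3LYP-D3(BJ)/def2-SVP, 3.7 kcal/mol at ωB97M-V/def2-TZVP: the reaction energy shifts by -4.8 kcal/mol. Among the 401 steps counted for this class, the shift has a median of -5.7 kcal/mol, eight of ten from -6.2 kcal/mol to -5.1 kcal/mol; among those counted, this step lies over that span. Given a further step of the class, the estimate of the reaction energy at ωB97M-V/def2-TZVP is the value at B3LYP-D3(BJ)/def2-SVP less 5.7 kcal/mol, usually to within 0.6 kcal/mol, as far as that span reaches from the median; that margin is on the change of level alone. For this step the rule yields 8.5 kcal/mol less 5.7 kcal/mol, that is 2.8 kcal/mol; the calculation at ωB97M-V/def2-TZVP has 3.7 kcal/mol; 0.9 kcal/mol apart, outside the margin.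

How often such an estimate holds was counted on some computed cases of the class; for further cases it may hold less often.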